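`Fc1ccccc1[C:7]#[N+:9][S-:5].CO[C:2]#[C:4]C>>CO[c:2]1[c:7](-c2ccccc2F)[n:9][s:5][c:4]1C`

`c1ccc([C:7]#[N+:9][S-:5])cc1.CO[C:2]#[C:4]C>>CO[c:2]1[c:7](-c2ccccc2)[n:9][s:5][c:4]1C`

The two reactions shown share their class: either one, taken from left to right as drawn, is a 1,3-dipolar cycloaddition of a nitrile sulfide to an alkyne.

One fluorine atom is the single change between the two structures: the 2-fluorophenyl member carries it on the benzene ring, at the ring carbon next to the one bonded to C7, and the phenyl member has a hydrogen atom at that position. The left-hand side of each member holds two separate molecules. One is the nitrile sulfide, a chain of C7, N9 and S5, drawn with a triple bond between C7 and N9, a formal positive charge on N9 and a formal negative charge on S5. The other is the alkyne, with a triple bond between C2 and C4, a methoxy group on C2 and a methyl group on C4. The right-hand side of each member is one molecule, with a five-membered ring of C2, C7, N9, S5 and C4. It has two bonds that the left-hand side lacks: C7-C2 forms and S5-C4 forms. The triple bonds C7-N9 and C2-C4 are gone, and the right-hand side has both as ring bonds. The changed group sits directly on C7 on both sides, and C7 is an atom whose bonds change. The fluorine atom of the 2-fluorophenyl member stands three bonds from C7.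

Two reaction energies within 1.0 kcal/mol of each other are too close to call; otherwise the more negative one is named as the lower; the same structures, those optimised at B3LYP-D3(BJ)/def2-SVP, are used at both levels; either member's reaction energy is a difference between the separate, relaxed molecules of the two sides: right-hand side less left-hand side; gas phase and electronic energy are common to the four reaction energies.

At B3LYP-D3(BJ)/def2-SVP the reaction energy of the 2-fluorophenyl member is -81.9 kcal/mol and that of the phenyl member -83.2 kcal/mol; the two differ by 1.3 kcal/mol, with the phenyl member the lower.

The 2-fluorophenyl member's reaction energy at ωB97M-V/def2-TZVP amounts to -90.2 kcal/mol, the phenyl member's to -90.5 kcal/mol, 0.3 kcal/mol from each other: no lower member is named.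

The difference, the phenyl member's reaction energy less the 2-fluorophenyl member's, is what a formal exchange would cost or give: the phenyl member's reaction forwards together with the 2-fluorophenyl member's backwards.

On going from B3LYP-D3(BJ)/def2-SVP to ωB97M-V/def2-TZVP the reaction energy of the 2-fluorophenyl member shifts by -8.3 kcal/mol, the one of the phenyl member by -7.3 kcal/mol; that takes the difference from -1.3 kcal/mol to -0.3 kcal/mol: a change of 1.0 kcal/mol.

Within the class (434 counted pairs from 325 reactions), 0.5 kcal/mol is the median size of a difference's change, 6.5 kcal/mol that of a reaction energy's shift; in eight pairs out of ten the change is 1.1 kcal/mol or less; 229 pairs can be ranked at B3LYP-D3(BJ)/def2-SVP, and at ωB97M-V/def2-TZVP the ranking is unchanged in 199, reversed in 6 and lost, as too close, in 24; the pairs counted for the class include this pair.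

On a further pair from this class, carry the difference at B3LYP-D3(BJ)/def2-SVP over unchanged; eight times out of ten the difference at ωB97M-V/def2-TZVP lies within 1.1 kcal/mol of that; of the 229 ranked pairs the ranking survives in 199; single reaction energies are shifted at least twice as much, 6.5 kcal/mol against 0.5 kcal/mol in the median; what is measured is the change of level, not the error of either level.

Held against that rule, this pair's difference changes by 1.0 kcal/mol, within the rule's 1.1 kcal/mol; the ranking that can be given at B3LYP-D3(BJ)/def2-SVP, with the phenyl member lower, is too close to call at ωB97M-V/def2-TZVP.

How often such an estimate holds was counted on some computed cases of the class; for further cases it may hold less often.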